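`[RhH2+:7]<-1<-2(<-[P:8](C)(c3ccccc3[P:1]2(C)C)C)(<-[CH2:6]=[CH:3]1c1[n:2]c(c2ncn(Cc3ccccc3)c2n1)Cl)<-[OH:5]C`

The bonds to follow in this step are those that gather around H7 and C6, on a rhodium complex that still holds its alkene: `[RhH2+:7]<-1<-2(<-[P:8](C)(c3ccccc3[P:1]2(C)C)C)(<-[CH2:6]=[CH:3]1c1[n:2]c(c2ncn(Cc3ccccc3)c2n1)Cl)<-[OH:5]C>>[RhH+:7]<-1([C@@H:3](c2nc3c(c([n:2]2)Cl)ncn3Cc2ccccc2)[CH3:6])(<-[OH:5]C)<-[P:8](c2c(cccc2)[P:1]1(C)C)(C)C`. C6-H7 forms while Rh7-H7 and Rh7-C6 turn into an agostic contact. The step is a hydride shift from a cationic rhodium dihydride to the end carbon of a bound alkene. Arrows mark atoms through which ligands lend electrons to the metal, and neighbouring carbons with arrows are held side-on as one unit. A neural network potential named OrbMol v2 provided the energies and coordinates. The ligands on Rh7 at the start include bis(dimethylphosphino)benzene and methanol. A benzene ring links P1 and P8, each of which carries two methyl groups, and together with Rh7 they make a chelate ring. The oxygen of the methanol carries H5. A second hydride sits on Rh7 without a label. The alkene C3-C6 bears, on C3, a purine ring system with a chlorine on the carbon beside N2 and a benzyl group on a nitrogen of the imidazole ring. The whole is a singly charged cation, treated without a counterion. One arrangement of the ligands was computed. H7 is the atom in transit, and C3 is the carbon that stays on Rh7.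

The drawing leaves some matters open. How does the alkene lie before H7 crosses to C6? The alkene starts lined up with the bond from Rh7 to H7, so no turn is in the barrier. Does H7 part from the metal once it reaches C6? The drawing leaves it out, but at the end H7 and C6 are still held by Rh7, an agostic contact. Does the methanol stay in touch with the ring nitrogen N2 along the way? The contact H5···N2 is 1.7 Å at all three points.

The lengths around H7 and C6 trace the transfer. Rh7-H7 moves from 1.58 Å through 1.64 Å at the top of the barrier to 1.89 Å. Rh7-C6 goes from 2.24 Å in the starting form to 2.23 Å at the top of the barrier and to 2.34 Å in the final form. In the final form C6-H7 stands at 1.18 Å. The saddle-point length of C6-H7 is left out, as the method fixes it less well. The angle Rh7-H7-C6 is 70° in the starting form, about 90° at the top of the barrier and 97° in the final form. The carbon chain follows along. In the starting form C3-C6 is 1.38 Å, at the top of the barrier 1.42 Å, in the final form 1.50 Å. Rh7-C3 is 2.17 Å at the top of the barrier and 2.09 Å in the final form. The phosphorus atoms answer in turn. Rh7-P1 moves from 2.25 Å in the starting form to 2.29 Å at the top of the barrier and to 2.33 Å in the final form. At the top of the barrier Rh7-P8 measures 2.30 Å; it is 2.35 Å in the starting form and 2.21 Å in the final form.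

The energies come last. OrbMol v2 approximates ωB97M-V/def2-TZVPD; a small network trained at this level on similar steps corrected its electronic energies. Electronic energies hold no zero-point energy, and a hydrogen moves in this step. Values are gas-phase electronic energy, measured from the first minimum. The step has a 3.7 kcal/mol barrier. A single starting conformer stands behind the barrier. Counted from the start, the final form is 2.2 kcal/mol lower. The final form then faces a return barrier of 5.9 kcal/mol.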